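I start with the drawing: `C=CC[N+:7](=[CH2:4])[O-:3].CCC[CH:8]=[CH2:9]>>C=CC[N:7]1[CH2:4][C@H:8](CCC)[CH2:9][O:3]1`. The nitrone `C=CC[N+:7](=[CH2:4])[O-:3]` stands in both members. It carries an allyl group on N7. C4 is a methylene end, double-bonded to N7. O3 is the other end of the dipole, also on N7. In this alkene, C9 is a methylene end and C8 bears the propyl group. The other member has `[CH2:9]=[CH:8]C(=O)N(C)C` as its alkene. There C8 bears the dimethylcarbamoyl group, and C9 is again a methylene end. That is the one change. It sits directly on C8, an atom that gains a bond. C4-C8 and O3-C9 form in the same step.

What would one expect from the structures alone? The forecaster reasoned that the amide carbonyl would pull electron density out of the double bond. It reasoned that this would lower the empty orbital of the alkene and improve the match with the filled orbital of the nitrone. The forecaster argued that a propyl chain would offer no conjugation of that kind. It expected the dimethylcarbamoyl member to have the lower barrier. It expected a gap of the size between a moderately activated alkene and an unactivated one.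

Energies are given in electronic energy at ωB97M-V/def2-TZVP//B3LYP-D3(BJ)/def2-SVP in the gas phase and a barrier is counted from the separated molecules, unless something else is named. The blind forecast that the dimethylcarbamoyl member would have the lower barrier holds: the barrier in electronic energy above the separated molecules at ωB97M-V/def2-TZVP//B3LYP-D3(BJ)/def2-SVP in the gas phase for the dimethylcarbamoyl member, 4.1 kcal/mol, is lower than that for the propyl member, 13.8 kcal/mol. On the size of the gap, the blind forecast of 3.0 kcal/mol for the gap by which the dimethylcarbamoyl member would lie below the other, both barriers taken in electronic energy above the separated molecules at ωB97M-V/def2-TZVP//B3LYP-D3(BJ)/def2-SVP in the gas phase, came out 6.7 kcal/mol too small. With the group on C8 swapped, the barrier in electronic energy above the separated molecules at ωB97M-V/def2-TZVP//B3LYP-D3(BJ)/def2-SVP in the gas phase of the propyl member lies 9.7 kcal/mol above that of the dimethylcarbamoyl member.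

Now I look at each transition state. The reacting atoms form a ring of five atoms in each, endo in both, and in the dimethylcarbamoyl member the amide carbonyl is s-cis to the reacting C8-C9 double bond. The bond orders are of Wiberg's kind, in the IAO basis, at B3LYP-D3(BJ)/def2-SVP. The group sits on C8. I ask about C4-C8 now. C4-C8 has made 41% of its change in bond order at the transition state of the propyl member, and C4-C8 has made 36% of its change in bond order at the transition state of the dimethylcarbamoyl member.

I turn to O3-C9, the bond at the other alkene carbon. The share of its change in bond order that O3-C9 has made at the transition state of the dimethylcarbamoyl member, 45%, is larger than that at the transition state of the propyl member, 36%.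

Then I take both forming bonds at once. The two members are about the same in the mean share of their change in bond order that the two forming bonds have made and the synchronicity, all at the transition state.

Where does the step end? C4-N7 and C8-C9 each drop to a single bond, and the ring closes. The reaction energy in electronic energy between the separate, relaxed molecules of the two sides at ωB97M-V/def2-TZVP//B3LYP-D3(BJ)/def2-SVP in the gas phase for the propyl member, -34.1 kcal/mol, is higher than that for the dimethylcarbamoyl member, -36.7 kcal/mol.

Last, I go back to the barriers. The barrier in electronic energy above the separated molecules at B3LYP-D3(BJ)/def2-SVP in the gas phase for the propyl member, 8.6 kcal/mol, is higher than that for the dimethylcarbamoyl member, -1.4 kcal/mol.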